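`[Pd+:2]([c:1]1c2c(ccc1)N(C1CCCCC1)C(CO2)=O)(<-[P:5](C(C)(C)C)(C(C)(C)C)c1ccccc1-c1ccccc1)<-[OH:3][B-:4](O)(O)[c:6]1ccc(F)cc1`

Next to the metal we have three groups: the aryl ring on C1, fused to a six-membered lactam ring with a cyclohexyl on its nitrogen, the phosphine through P5, and the hydroxyl oxygen O3 of the boronate. We put the step on the board: `[Pd+:2]([c:1]1c2c(ccc1)N(C1CCCCC1)C(CO2)=O)(<-[P:5](C(C)(C)C)(C(C)(C)C)c1ccccc1-c1ccccc1)<-[OH:3][B-:4](O)(O)[c:6]1ccc(F)cc1>>[Pd:2](<-[P:5](c1c(cccc1)-c1ccccc1)(C(C)(C)C)C(C)(C)C)(<-[OH:3][B:4](O)O)([c:6]1ccc(F)cc1)[c:1]1cccc2c1OCC(N2C1CCCCC1)=O`. P5 belongs to biphenylyl di-tert-butylphosphine. Boron B4 carries three hydroxyl oxygens and the fluorophenyl ring through C6. C6 already touches Pd2 at the start, though the drawing shows no bond between the two. As drawn, the step is a transmetalation from a bound boronate. C6 leaves B4 for Pd2. Behind both energies and geometries stands OrbMol v2, a neural network potential.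

The forecaster saw a cationic square of palladium paired tightly with the anionic boronate, and judged that much of the organisation for transfer was already paid for, since the four-membered ring of palladium, O3, B4 and C6 existed at the start. It read the step as an electrophilic attack by palladium on the electron-rich ipso carbon, with B4 relaxing from tetrahedral towards planar and ending as neutral boric acid, weakly held through O3. It reasoned that the strained ring and the demanding phosphine opposite C6 would cost something, and it settled on a modest barrier. It placed the saddle fairly early to middling, because a charge-separated start collapsed to a neutral product in the gas phase. It therefore pictured the bond from palladium to C6 as well advanced at the saddle, and the bond from C6 to B4 as only moderately stretched. It also reckoned that a strong metal-aryl bond and the loss of charge separation outweighed the poor donation of boric acid and the crowding of the two aryl groups, and it committed to clear exothermicity.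

On the board we now set the calculated structures. The potential imitates ωB97M-V in def2-TZVPD. At the transition state the four atoms on Pd2 pair off, C6 across from P5 and O3 across from C1. Pd2-C6 moves from 2.36 Å in the form it leaves to 2.15 Å at the saddle point and to 2.02 Å in the form it reaches. The guess for the forming bond at the transition state, 2.22 Å, came out 0.07 Å too long. C6-B4 is 1.65 Å in the form it leaves and 2.01 Å in the transition state. For the breaking bond at the transition state the guess was 1.86 Å, 0.15 Å too short. The total of the angles between the oxygens at B4 goes from 328° in the form it leaves to 341° in the transition state and to 360° in the form it reaches. The angle C1-Pd2-C6 reads 84° at the saddle, against 98° in the form it leaves and 78° in the form it reaches. Pd2-O3 is 2.13 Å in the form it leaves and 2.15 Å in the transition state. Pd2-P5 is 2.32 Å in the form it leaves, 2.38 Å in the transition state and 2.49 Å in the form it reaches. Pd2-C1 runs from 1.99 Å through 2.00 Å in the transition state to 1.99 Å. The zero is the starting form, with gas-phase electronic energy, unless noted. We read off an 8.3 kcal/mol barrier in electronic energy. One starting conformer lies behind the barrier. The forecast of 10.0 kcal/mol for the barrier in electronic energy turned out 1.7 kcal/mol too high. Alongside it we write a free energy barrier of 8.5 kcal/mol at 298 K (low modes after Grimme). The end lies 10.5 kcal/mol below the start in electronic energy. For the end minus the start in electronic energy the forecast came to -15.0 kcal/mol, 4.5 kcal/mol too low. That leaves a return barrier of 18.8 kcal/mol in electronic energy. In free energy at 298 K the end lies at -11.5 kcal/mol against the start. No further arrangement of the groups round palladium was computed.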